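A: Begin with what the forecaster could see. It had the two drawn structures, `C[CH:5](C)[CH:8](N)[N:2]=[O:9]` and `C[CH:5](C)/[N+:2]([O-:9])=[CH:8]/N`, the list of bonds that change, and the level and medium of the calculation. It had no energy, no length and no bond order.

B: And what do the drawings say by themselves?

A: C5 is the central carbon of an isopropyl group. In the reactant it is bonded to C8, and C8 also carries an amino group and the nitroso nitrogen N2. In the product C5 is bonded to N2. So C8-C5 breaks and C5-N2 forms. N2 ends with a formal positive charge and O9 with a formal negative one. The reacting atoms C5, C8 and N2 make a ring of three atoms at the transition state.

B: How did the forecaster get from that to a barrier?

A: The forecaster reasoned that the amino lone pair would feed C8 while its bond to the migrating carbon stretches, so that the stretching should cost less. It thought that a secondary migrating carbon would bridge more willingly than a primary one. It also expected the oxygen to take up charge as nitrogen gains a fourth bond. Against this, the forecaster argued that an alkyl shift in a neutral molecule through a three-centre arrangement should be intrinsically costly. It reasoned that the nitrogen lone pair would be partly used up in the new bond, so it expected a costly climb.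

B: And the geometry?

A: The forecaster pictured both partial bonds as stretched and alike in length. It reasoned that a carbon-nitrogen bond is the shorter kind, so the forming bond should come out somewhat shorter than the breaking one. It judged that making and breaking would be roughly balanced at the bridged geometry, so it guessed a central transition state.

B: Then the calculation. What are the reference lengths?

A: The calculation gives C8-C5 at 1.54 Å at the reactant end of the path, and for the new bond C5-N2 at 1.48 Å at the product end of the path. At the saddle point it gives C5-N2 at 2.10 Å and C8-C5 at 2.27 Å at the transition state. The saddle point has a single imaginary frequency of 284i cm-1.

B: How far along are the two bonds there?

A: A convention before that: bond orders are Wiberg bond orders in the IAO basis and charges are IAO charges, at B3LYP-D3(BJ)/def2-SVP. The calculation gives C5-N2 with a bond order of 0.33 at the transition state and C8-C5 with a bond order of 0.27. In terms of progress, C5-N2 stands at 35% of its change in bond order, and C8-C5 stands at 72% of its change in bond order. By this measure breaking runs ahead of making, whereas the forecaster had expected a rough balance. On the sequence, along the path C8-C5 changes before C5-N2.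

B: Does that split the path into parts?

A: The path has a single stage. As for the average, the two forming and breaking bonds have made 54% of their change in bond order on average at the transition state.

B: What of the two bonds that only change order?

A: The calculation gives C8-N2 with a bond order of 1.25 and N2-O9 with a bond order of 1.40.

B: Now the energy. By which convention?

A: Here energies are given in electronic energy at ωB97M-V/def2-TZVP//B3LYP-D3(BJ)/def2-SVP in the gas phase, unless something else is named, and a barrier is counted from the minimum at the reactant end of the path. The calculation gives a 37.7 kcal/mol barrier in electronic energy above the minimum at the reactant end of the path at ωB97M-V/def2-TZVP//B3LYP-D3(BJ)/def2-SVP in the gas phase. For the whole step it gives a reaction energy of -11.3 kcal/mol in electronic energy between the minima at the two ends of the path at ωB97M-V/def2-TZVP//B3LYP-D3(BJ)/def2-SVP in the gas phase.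

B: Then the verdicts, item by item. The barrier?

A: On the barrier: the blind forecast of 42.0 kcal/mol for the barrier in electronic energy above the minimum at the reactant end of the path at ωB97M-V/def2-TZVP//B3LYP-D3(BJ)/def2-SVP in the gas phase came out 4.3 kcal/mol too high.

B: The forming bond?

A: On its length: the blind forecast of 1.90 Å for C5-N2 at the transition state came out 0.20 Å too short.

B: The breaking bond?

A: On its length: the forecast of 2.02 Å for C8-C5 came out 0.25 Å too short.

B: And the position of the transition state?

A: On the position: the blind forecast that the transition state would be central holds: this is a central transition state.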